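I start with the azide, `C=C[N:7]=[N+:2]=[N-:8]`. A vinyl group sits on N7. N7 is joined to N2, and N2 is joined to the terminal N8. N2 carries a formal plus charge and N8 a formal minus charge.

Now the alkene, `C/[CH:1]=[CH:3]/[N+](=O)[O-]`. C1 and C3 share the double bond. A methyl group sits on C1. A nitro group sits on C3.

Here is the whole step as drawn: `C=C[N:7]=[N+:2]=[N-:8].C/[CH:1]=[CH:3]/[N+](=O)[O-]>>C=C[N:7]1[N:2]=[N:8][C@H:3]([N+](=O)[O-])[C@H:1]1C`. The step drawn here, read from left to right, is a 1,3-dipolar cycloaddition of an azide to an alkene.

I read the labels across the arrow. N7 meets C1. N8 meets C3. So N7-C1 forms and N8-C3 forms. That gives me two new bonds. C1-C3 drops to a single bond, and so does N7-N2. The vinyl group stays on N7, the methyl group stays on C1 and the nitro group stays on C3.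

Now the product alone, `C=C[N:7]1[N:2]=[N:8][C@H:3]([N+](=O)[O-])[C@H:1]1C`. It has a five-membered ring. I walk round that ring: N7, N2, N8, C3, C1, and back to N7. N2 gains no new partner. It stays between N7 and N8.

That much I can fix from the drawing. The energies and the bond orders along the path are still open, so I set down the terms for both. For the energies, here the level is B3LYP-D3(BJ)/def2-SVP in the gas phase, energies are told in electronic energy and a barrier is measured from the complex of the two partners, save where something else is named. For the bonds, the charges are IAO charges and the bond orders are of Wiberg's kind, in the IAO basis.

I begin the walk along the path. I look at N7 and C1, and at N8 and C3. 23% into the stretch of the path in which the bonds change, the electronic energy at B3LYP-D3(BJ)/def2-SVP in the gas phase stands at 15.1 kcal/mol above the complex of the two partners; N7-C1 is 2.27 Å long (bond order 0.16), N8-C3 is 2.47 Å long (0.11).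

I keep walking. Where does the transition state lie? The transition state lies at 45% of the stretch of the path in which the bonds change.

How high is it? The saddle point has a barrier of 19.1 kcal/mol above the complex of the two partners, in electronic energy at B3LYP-D3(BJ)/def2-SVP in the gas phase. Beside it stands a barrier of 22.8 kcal/mol above the complex of the two partners, in electronic energy at ωB97M-V/def2-TZVP//B3LYP-D3(BJ)/def2-SVP in the gas phase.

How far have the two forming bonds come at the transition state? The two forming bonds have made 35% of their change in bond order at the transition state, on average: by that measure (under 40% early, over 60% late) it is early; where it lies on the way, in per cent of the stretch, is another measure.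

I note the shape of the profile. The path has a single stage.

I go on past the saddle point. I return to N7-C1 and N8-C3. 99% into the stretch of the path in which the bonds change, the electronic energy at B3LYP-D3(BJ)/def2-SVP in the gas phase stands at 12.3 kcal/mol below the complex of the two partners; N7-C1 is 1.54 Å long (bond order 0.90), N8-C3 is 1.58 Å long (0.93). At 99% of that stretch the path is not yet at its end: the energy there lies 5.5 kcal/mol above the minimum at the product end of the path. The step comes with a -17.8 kcal/mol reaction energy between the minima at the two ends of the path, in electronic energy at B3LYP-D3(BJ)/def2-SVP in the gas phase.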